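In the step `[CH:7]#[N+:8][NH-:1].CCN(C)[C:3]#[N:5]>>CCN(C)[c:3]1[nH:1][n:8][cH:7][n:5]1`, which bonds change between which labelled atoms, and what margin belongs on the barrier of a further step of its class? The step drawn here, read from left to right, is a 1,3-dipolar cycloaddition of a nitrile imine to a cyano group. C7 carries one hydrogen and is triply bonded to N8, which bears a formal positive charge. N1, bonded to N8 on its other side, carries one hydrogen and a formal negative charge. In the second molecule, C3 bears the ethylmethylamino group and is triply bonded to N5, a terminal nitrogen with no substituent. C7-N5 forms between the two ends that carry no amino group, and N1-C3 forms at the amino-bearing carbon. C7-N8 and N5-C3 are triple bonds on the left and ring bonds in the product. That product is a triazole whose ring of five atoms runs C3, N1, N8, C7, N5. Barriers are told in electronic energy, at B3LYP-D3(BJ)/def2-SVP; the structures are the gas-phase ones throughout, and a solvent model is laid on them in single-point calculations; as its zero a barrier has the separated molecules. From the gas phase to a conductor-like polarizable continuum model of toluene this step's barrier goes from 3.7 kcal/mol to 7.1 kcal/mol, and the shift is +3.4 kcal/mol. Among the steps counted for the class, 48 in all, the median shift of the barrier is +2.1 kcal/mol; eight of ten lie between +1.2 kcal/mol and +2.6 kcal/mol; this step is one of the counted; it lies above that span. With a further step of the class in view, the barrier in the conductor-like model of toluene is estimated as the one in the gas phase plus 2.1 kcal/mol, in most cases within 0.9 kcal/mol, the span's greatest distance from the median; no error of a continuum model is in that margin, only the spread of the shift. On the present step 3.7 kcal/mol plus 2.1 kcal/mol comes out at 5.8 kcal/mol, beside 7.1 kcal/mol computed in the conductor-like model of toluene, and that leaves 1.3 kcal/mol, outside the margin; the barrier in the gas phase, left as it is, lies 3.4 kcal/mol from the value computed in the conductor-like model of toluene.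

How often such an estimate holds was counted on some computed cases of the class; for further cases it may hold less often.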